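In `CC(C)C[C:3]#[N+:5][CH-:4]/[C:9](C)=[N:2]/C>>CC(C)C[c:3]1[n:2](C)[c:9](C)[cH:4][n:5]1`, an isobutyl group sits on C3, a methyl group on C9 and a second methyl group on N2, while C4 carries one hydrogen and N5 bears only its bonds to C3 and C4.

The step drawn here, read from left to right, is a ring closure of a C-imidoyl nitrile ylide to an imidazole.

How are the reacting atoms linked in the reactant? They form one open chain, in the order C3, N5, C4, C9, N2. C3 is joined to N5 by a triple bond, N5 to C4 by a single bond, C4 to C9 by a single bond, and C9 to N2 by a double bond. C3 and N2 stand at the two ends of this chain, and they share no bond.

Which atoms carry the formal charges? The reactant is drawn with a positive charge on N5 and a negative charge on C4, two neighbours in the middle of the chain. Its net charge is zero.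

Which bonds form and which break? One bond forms, C3-N2, and it joins the two ends of the chain. None breaks: every link of the chain is still present in the product.

Which bonds change their order? Three do. Take the product in a drawing with localized bonds. C3-N5 loses its triple bond and stands as a double bond. C9-N2 drops to a single bond. C4-C9 rises to a double bond.

What is new in the product? The product, `C[c:9]1[cH:4][n:5][c:3](CC(C)C)[n:2]1C`, is a five-membered ring with no formal charges. The new bond gives N2 three bonds to carbon, one of them to its methyl group, and C3 now bears N2, N5 and the isobutyl group.

Counted from the reactant at its lowest located minimum; in this class one molecule passes through the saddle point; all at B3LYP-D3(BJ)/def2-SVP, geometries and harmonic frequencies too, as an ideal gas at 298.15 K and 1 atm. From electronic to Gibbs free energy a barrier adds three changes: zero-point energy, thermal enthalpy, and entropy times minus the temperature. 2.5 kcal/mol in electronic energy, 2.5 kcal/mol in free energy: a correction of 0.0 kcal/mol. In the 43 reactions counted for this class the median correction is +0.7 kcal/mol, four in five from +0.2 kcal/mol to +1.1 kcal/mol; here it lies under that range. A margin of 0.5 kcal/mol around the electronic barrier plus 0.7 kcal/mol took in at least four in five of these reactions: keep it for a further reaction. This reaction's own sum, 3.2 kcal/mol, misses the computed 2.5 kcal/mol by 0.7 kcal/mol: outside the margin.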